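Read as drawn, the case begins with two small molecules. In `CC[C:9]#[N+:7][N-:2]C`, the chain of C9, N7 and N2 holds the reacting ends: C9 carries an ethyl group and N2 carries a methyl group, while N7 stands between them and carries no group. In `[CH:8]#[C:5]c1ccc(F)cc1`, the triple bond joins C5 and C8: C8 carries a hydrogen and C5 carries the 4-fluorophenyl group. The labelled reaction is `CC[C:9]#[N+:7][N-:2]C.Fc1ccc([C:5]#[CH:8])cc1>>CC[c:9]1[n:7][n:2](C)[cH:8][c:5]1-c1ccc(F)cc1`. C9-C5 forms and N2-C8 forms, and the two reactants close into the ring of the product, `CC[c:9]1[n:7][n:2](C)[cH:8][c:5]1-c1ccc(F)cc1`, which has the ethyl group on C9, the methyl group on N2 and the aryl group on C5.

The one change lies in the group on C5. The second member replaces 4-fluorophenyl by 4-nitrophenyl, as in `[CH:8]#[C:5]c1ccc([N+](=O)[O-])cc1`. C5 is a reacting atom, and the group it carries is what varies; the fluorine and the nitro group themselves stand at the para carbon of the ring, further off.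

The forecaster reasoned that the first reactant would act as the electron-rich partner and that its highest occupied orbital would feed the lowest empty orbital of the alkyne. The forecaster reasoned that a para nitro group would lower that empty orbital through conjugation with the ring and the triple bond. That stronger interaction should bring the barrier down. The forecaster judged that a para fluorine would have a small net effect on those orbital energies. The forecaster concluded that the 4-nitrophenyl member would have the lower barrier, and it guessed a definite size for the gap.

Energies are given in electronic energy at ωB97M-V/def2-TZVP//B3LYP-D3(BJ)/def2-SVP in the gas phase, unless something else is named, and a barrier is counted from the separated molecules. The blind forecast that the 4-nitrophenyl member would have the lower barrier holds: the barrier in electronic energy above the separated molecules at ωB97M-V/def2-TZVP//B3LYP-D3(BJ)/def2-SVP in the gas phase for the 4-nitrophenyl member, 4.4 kcal/mol, is lower than that for the 4-fluorophenyl member, 6.5 kcal/mol. On the size of the difference, the blind forecast of 2.5 kcal/mol for the gap by which the 4-nitrophenyl member would lie below the other, both barriers taken in electronic energy above the separated molecules at ωB97M-V/def2-TZVP//B3LYP-D3(BJ)/def2-SVP in the gas phase, came out 0.4 kcal/mol too large, which counts as a hit. In the calculated pair, the barrier in electronic energy above the separated molecules at ωB97M-V/def2-TZVP//B3LYP-D3(BJ)/def2-SVP in the gas phase of the 4-fluorophenyl member lies 2.1 kcal/mol above that of the 4-nitrophenyl member.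

The saddle point of each member comes next. Bond orders are Wiberg bond orders in the IAO basis and charges are IAO charges, at B3LYP-D3(BJ)/def2-SVP. The transition state is early in both members. The question goes to C9-C5, which ends on the carbon carrying the aryl group, and then to N2-C8, which ends on the terminal carbon. The bonds and the charges at these atoms give one finding: the two members are about the same in the share of its change in bond order that C9-C5 has made, the share of its change in bond order that N2-C8 has made, the charge on C9, the charge on N2 and the charge on C5, all at the transition state. Beside those, the saddle points show C8 with a charge of -0.18 e at the transition state of the 4-nitrophenyl member and C8 with a charge of -0.20 e at the transition state of the 4-fluorophenyl member.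

The step ends at the ring products, where the reaction energy in electronic energy between the separate, relaxed molecules of the two sides at ωB97M-V/def2-TZVP//B3LYP-D3(BJ)/def2-SVP in the gas phase for the 4-nitrophenyl member, -113.9 kcal/mol, is lower than that for the 4-fluorophenyl member, -112.3 kcal/mol. A second pair of barriers closes the comparison: the barrier in electronic energy above the separated molecules at B3LYP-D3(BJ)/def2-SVP in the gas phase for the 4-nitrophenyl member, 0.5 kcal/mol, is lower than that for the 4-fluorophenyl member, 3.4 kcal/mol.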